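Student: Different barriers get quoted for one and the same saddle point, so which number is the barrier?

Tutor: Let us start from the drawing, `CC/[N:8]=[C:6](\C)[N:2](C1CC1)[C:3](C)=O>>CC[N:8](/[C:6](C)=[N:2]/C1CC1)[C:3](C)=O`. On the left, N2 carries a cyclopropyl group and an acetyl group, whose carbonyl carbon is C3. N2 is also joined by a single bond to C6, and C6 carries a methyl group. C6 is double-bonded to N8, and N8 carries an ethyl group. On the right, the acetyl group sits on N8, next to the ethyl group, and N2 keeps its cyclopropyl group. As drawn, C3-N8 forms and C3-N2 breaks. N2-C6 rises to a double bond, and C6-N8 drops to a single bond.

As drawn, from left to right, this step is a 1,3-shift of an acyl group between the two nitrogens of an amidine.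

One saddle point lies between these two molecules, and your question is how to quote its height. How high is it? In which kind of energy? Counted from which starting point? Each of these needs a convention before any number can be stated.

Unless something else is named, an energy here is an electronic energy at ωB97M-V/def2-TZVP on geometries from B3LYP-D3(BJ)/def2-SVP in the gas phase, and a barrier is counted from the reactant at its lowest located minimum. On that convention, the step has a barrier in electronic energy above the reactant at its lowest located minimum at ωB97M-V/def2-TZVP//B3LYP-D3(BJ)/def2-SVP in the gas phase that comes to 32.7 kcal/mol.

Now let us walk from one kind of energy to the next, beginning from this bare electronic energy. Zero-point energy is the energy of vibration that a molecule keeps even in its lowest vibrational state. With that term included, the step has a barrier in electronic energy with zero-point energy above the reactant at its lowest located minimum at ωB97M-V/def2-TZVP//B3LYP-D3(BJ)/def2-SVP in the gas phase that comes to 31.2 kcal/mol. The next kind is enthalpy, and here the calculation places a barrier in enthalpy above the reactant at its lowest located minimum at ωB97M-V/def2-TZVP//B3LYP-D3(BJ)/def2-SVP in the gas phase that comes to 31.2 kcal/mol. Free energy comes after that, and the harmonic treatment brings a barrier in free energy (harmonic, 1 atm) above the reactant at its lowest located minimum at ωB97M-V/def2-TZVP//B3LYP-D3(BJ)/def2-SVP in the gas phase that comes to 30.7 kcal/mol. What about the low modes? Treated after Grimme, they give a barrier in free energy (low modes after Grimme, 1 atm) above the reactant at its lowest located minimum at ωB97M-V/def2-TZVP//B3LYP-D3(BJ)/def2-SVP in the gas phase that comes to 31.1 kcal/mol. The other standard state appears in a barrier in free energy (harmonic, 1 M) above the reactant at its lowest located minimum at ωB97M-V/def2-TZVP//B3LYP-D3(BJ)/def2-SVP in the gas phase that comes to 30.7 kcal/mol and in a barrier in free energy (low modes after Grimme, 1 M) above the reactant at its lowest located minimum at ωB97M-V/def2-TZVP//B3LYP-D3(BJ)/def2-SVP in the gas phase that comes to 31.1 kcal/mol.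

From where is the count made? So far every number has used one starting point. The minimum at the reactant end of the path is a starting point of its own. Counted from there, the step has a barrier in electronic energy above the minimum at the reactant end of the path at ωB97M-V/def2-TZVP//B3LYP-D3(BJ)/def2-SVP in the gas phase that comes to 29.3 kcal/mol.

Where does the step lead?

The step closes with a -4.5 kcal/mol reaction energy in electronic energy between the minima at the two ends of the path at ωB97M-V/def2-TZVP//B3LYP-D3(BJ)/def2-SVP in the gas phase.

The calculation also holds a -5.7 kcal/mol reaction energy in electronic energy between the minima at the two ends of the path at B3LYP-D3(BJ)/def2-SVP in the gas phase.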